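`CC(C)O[C@H:1]1[C:8](C)=[CH:5][C:6]1=O`

Which bonds among C1, C5, C6 and C8 have to be made or broken in `CC(C)O[C@H:1]1[C:8](C)=[CH:5][C:6]1=O>>CC(C)O/[CH:1]=[C:8](/C)[CH:5]=[C:6]=O`?

The step drawn here, read from left to right, is an electrocyclic ring opening of a cyclobutenone to a vinylketene.

What does the left side hold? The reactant has a four-membered ring of C1, C8, C5 and C6. C6 is the carbonyl carbon, and C8 and C5 share the ring's carbon-carbon double bond. C1 is a stereocentre bearing one hydrogen and the oxygen of the isopropoxy group. C8 bears a methyl group, and C5 bears one hydrogen.

Which bonds change? C6-C1 breaks, and the ring opens. No pair of atoms that stand apart in the reactant becomes bonded. C8-C1 rises to a double bond. C5-C8 drops to a single bond. C6-C5 rises to a double bond.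

What does the right side hold? The product is an open chain running C1, C8, C5, C6. C6 is the end of the chain, doubly bonded to C5 and to its oxygen. C1 is no longer a stereocentre. As drawn, the isopropoxy oxygen on C1 stands across the double bond from the methyl group on C8.

A barrier is counted from the reactant at its lowest located minimum; no structure was relaxed in a solvent model: each such model acts on the gas-phase geometries as they are; every barrier here is an electronic energy at B3LYP-D3(BJ)/def2-SVP.

From the gas phase to a conductor-like polarizable continuum model of toluene this step's barrier goes from 36.1 kcal/mol to 36.3 kcal/mol: the change of medium shifts the barrier by +0.2 kcal/mol.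

Among the steps counted for the class, 919 in all, the barrier shifts by a median of +0.8 kcal/mol, in eight of ten steps by +0.3 kcal/mol to +1.1 kcal/mol; this step is one of the counted; it lies below that span.

With a further step of the class in view, the estimate of the barrier in the conductor-like model of toluene is the value in the gas phase plus 0.8 kcal/mol; the margin that goes with the estimate is 0.5 kcal/mol, the farthest that the span runs from its median; the margin is as wide as the shift scatters in the class and says nothing of a model's accuracy; more than half of the median shift is margin here (0.5 kcal/mol of 0.8 kcal/mol): the direction carries to a further step, the size much less so.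

Worked through for this step, 36.1 kcal/mol plus 0.8 kcal/mol equals 36.9 kcal/mol, and the calculation in the conductor-like model of toluene has 36.3 kcal/mol, and that leaves 0.6 kcal/mol, outside the margin; the barrier in the gas phase, left as it is, lies 0.2 kcal/mol from the value computed in the conductor-like model of toluene: nearer than the rule's estimate.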